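The isopropyl member: `CC(C)[C:4]1=[CH:1][CH2:7][C:9](=O)[O:5][C@H:2]1C>>CC(C)/[C:4]([CH:1]=[CH2:7])=[CH:2]\C.O=[C:9]=[O:5]`

The isobutyl member: `CC(C)C[C:4]1=[CH:1][CH2:7][C:9](=O)[O:5][C@H:2]1C>>CC(C)C/[C:4]([CH:1]=[CH2:7])=[CH:2]\C.O=[C:9]=[O:5]`

Each of the two reactions drawn here, read from left to right, is a retro-hetero-Diels-Alder loss of carbon dioxide from a 3,6-dihydro-2-pyranone to a diene.

The single change between the two structures is the group on C4, an isopropyl group in the isopropyl member and an isobutyl group in the isobutyl member. In the isopropyl member the carbon bound to C4 is a methine carbon carrying two methyl groups; in the isobutyl member it is a methylene carbon, and the branching carbon stands next to it. Each reactant is a six-membered cyclic ester. Its ring runs C4, C1, C7, C9, O5, C2. C4 and C1 are joined by a double bond, C9 is the carbonyl carbon, and C2 is a stereocentre carrying a methyl group. In both reactions two bonds break, C7-C9 and C2-O5. C7-C1 rises to a double bond, C4-C2 rises to a double bond, C1-C4 drops to a single bond, and O5-C9 rises to a double bond. The changed group stands on C4, an atom in neither broken bond and bonded directly to C2, which loses its bond to O5. The products are carbon dioxide, built from C9, O5 and the carbonyl oxygen, and a diene carrying the methyl group on C2 and the varied group on C4.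

No structure is optimised anew for either level: the geometries are those of B3LYP-D3(BJ)/def2-SVP; the zero of both barriers is the reactant at its lowest located minimum; electronic energy and the gas phase hold for every barrier here; which barrier is the lower is said only for gaps over 1.0 kcal/mol.

At B3LYP-D3(BJ)/def2-SVP the calculation gives 36.9 kcal/mol for the isopropyl member and 35.8 kcal/mol for the isobutyl member: the two lie 1.1 kcal/mol apart, and the isobutyl member has the lower barrier.

For the isopropyl member the barrier at ωB97M-V/def2-TZVP is 43.0 kcal/mol, for the isobutyl member it is 42.2 kcal/mol: 0.8 kcal/mol apart, and so too close to call.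

With the change of level the isopropyl member's barrier moves by +6.1 kcal/mol and the isobutyl member's by +6.4 kcal/mol; the isobutyl member's barrier less the isopropyl member's makes a gap of -1.1 kcal/mol before the change and of -0.8 kcal/mol after, a move of 0.3 kcal/mol.

Among 387 counted pairs that 306 reactions of the class form, barriers move by 5.7 kcal/mol in the median, gaps by 0.6 kcal/mol, each taken without its sign; in eight of ten pairs the gap moves by 1.3 kcal/mol at most; the order that is called at B3LYP-D3(BJ)/def2-SVP, in 267 pairs, stands at ωB97M-V/def2-TZVP in 226, is turned round in none and is too close to call in 41; this pair is among those counted.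

With a further pair of the class in view, take the gap at B3LYP-D3(BJ)/def2-SVP as the estimate of the gap at ωB97M-V/def2-TZVP, usually to within 1.3 kcal/mol; the barriers themselves move at least twice as far: 5.7 kcal/mol in the median against 0.6 kcal/mol; what is counted is how the change of level carries through a pair, not the error of either level.

Worked on this pair: a move of 0.3 kcal/mol, within the 1.3 kcal/mol that eight of ten keep; the isobutyl member has the lower barrier at B3LYP-D3(BJ)/def2-SVP; at ωB97M-V/def2-TZVP the two are too close to call.

How often such an estimate holds was counted on some computed cases of the class; for further cases it may hold less often.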